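Read from `[CH:7]#[N+:9][NH-:8].COC[C:1]#[CH:3]>>COC[c:1]1[nH:8][n:9][cH:7][cH:3]1`, the bonds to make are C7-C3 and N8-C1, and the bonds to open are the triple bonds C7-N9 and C3-C1, each of which stays as a link between the same atoms.

As drawn, from left to right, this step is a 1,3-dipolar cycloaddition of a nitrile imine to an alkyne.

What does the nitrile imine bring? In `[CH:7]#[N+:9][NH-:8]` three heavy atoms stand in a chain, C7, N9 and N8. C7 carries one hydrogen and a triple bond to N9. N9 carries a formal positive charge and a single bond to N8. N8 carries one hydrogen and a formal negative charge. Each end of the chain bears that one hydrogen and nothing else.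

What does the alkyne bring? In `COC[C:1]#[CH:3]` the triple bond lies between C1 and C3. C3 is the terminal carbon and carries one hydrogen. C1 carries the methoxymethyl group, a methylene linked through oxygen to a methyl group.

Which end meets which? The new bond C7-C3 links the hydrogen-bearing carbon of the nitrile imine to the terminal carbon of the alkyne. The new bond N8-C1 links the hydrogen-bearing nitrogen to the carbon with the methoxymethyl group. At the saddle point the reacting atoms C7, N9, N8, C1 and C3 form a ring of five atoms.

What is new in `COC[c:1]1[nH:8][n:9][cH:7][cH:3]1`? It holds a five-membered ring with two adjacent nitrogens, and both formal charges are gone. Drawn with alternating bonds, the ring has double bonds at C7-N9 and C3-C1. N8 keeps its hydrogen, C1 holds the methoxymethyl group, and C3 and C7 each hold one hydrogen.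

In this class two molecules meet at the saddle point; level, geometries and harmonic frequencies: B3LYP-D3(BJ)/def2-SVP, gas phase; both barriers count from the separated molecules. Added here is the change in zero-point energy, the energy that a molecule's vibrations keep even at absolute zero. A correction of +1.1 kcal/mol leads from 4.4 kcal/mol in electronic energy to 5.5 kcal/mol with zero-point energy. Four in five of 108 counted reactions of the class show a correction from +0.5 kcal/mol to +1.1 kcal/mol, median +0.8 kcal/mol. A margin of 0.3 kcal/mol around the electronic barrier plus 0.8 kcal/mol took in at least four in five of these reactions: keep it for a further reaction. Here: 4.4 kcal/mol plus 0.8 kcal/mol makes 5.2 kcal/mol, against 5.5 kcal/mol computed: 0.3 kcal/mol apart, inside the margin.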